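The forecaster thought of charge separation on seeing the drawn step: `c12c(cccc1)CC(C2)[N:5](CCC(=O)N1Cc2c(nc(n(-c3ccccc3)c2=O)SC2CCC2)CC1)CCC[CH2:8][Br:7]>>C(N1CCc2nc(SC3CCC3)n(c(=O)c2C1)-c1ccccc1)(=O)CC[N+:5]1(CCC[CH2:8]1)C1Cc2c(cccc2)C1.[Br-:7]`. The drawing shows a cyclisation in which an amine expels bromide from its own chain. The reactant is neutral, and the products are a cation and a bromide anion. C8 is the terminal carbon of the four-carbon chain on N5; N5-C8 forms and C8-Br7 breaks. The new ring in the product holds five members.

The forecaster reasoned that only the molecule itself would stabilise the growing separation of charge. It reasoned that bromide would be a good leaving group and that a primary carbon would be open to attack. The forecaster judged that a trialkylamine would be a strong nucleophile, and that its alkyl groups would help to stabilise the developing positive charge. The forecaster thought that the tether would bring the reacting atoms together easily. It also expected the tether to bend the angle at C8 away from straight, at some cost in energy. The amide and the pyrimidinone unit were thought to be too remote to give more than slight electrostatic help. The forecaster inferred one figure for the barrier from these points. The forecaster reasoned that bromide would have to depart far enough to gain real ionic character, so C8-Br7 should be stretched at the transition state. It reasoned that a late transition state and the short tether would both pull the nitrogen in close, so N5-C8 should be fairly advanced there.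

Both geometries and energies were obtained with the neural network potential OrbMol v2. The scale is gas-phase electronic energy, from the path's first minimum, unless noted. This step carries a reaction energy of 3.2 kcal/mol, from one end of the path to the other, the products lying together as an ion pair. The calculation finds a 25.5 kcal/mol barrier, and the blind forecast of 23.0 kcal/mol for the barrier came out 2.5 kcal/mol too low. The path was traced from one initial conformer.

Now the two changing bonds. Wiberg bond orders are those of GFN2-xTB. The saddle point carries an N5-C8 bond order of 0.35 in the transition structure, beside a C8-Br7 bond order of 0.52. For the breaking bond, the reactant has C8-Br7 at 1.95 Å at the path's reactant end, and the optimised saddle point has a C8-Br7 separation of 2.54 Å in the transition structure. The guess of 2.55 Å for C8-Br7 ended up 0.01 Å too long. Turning to the new ring bond, the product shows an N5-C8 separation of 1.53 Å in the path's last minimum. The saddle point shows N5-C8 measuring 2.01 Å in the transition structure, and the forecast of 2.05 Å for N5-C8 ended up 0.04 Å too long. The potential imitates ωB97M-V with def2-TZVPD. The reaction energy is uphill only because nothing solvates the ions in the gas phase: in a polar solvent such a ring closure runs downhill, to the ammonium salt.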